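`C=C(c1c(F)c(F)c(F)c(F)c1F)/[CH:5]=[CH:3]\[CH:6]=[CH:4]/[CH3:9]>>C=C(c1c(F)c(F)c(F)c(F)c1F)[CH2:5]/[CH:3]=[CH:6]\[CH:4]=[CH2:9]`

`C=C(c1ccc(C(F)(F)F)cc1)/[CH:5]=[CH:3]\[CH:6]=[CH:4]/[CH3:9]>>C=C(c1ccc(C(F)(F)F)cc1)[CH2:5]/[CH:3]=[CH:6]\[CH:4]=[CH2:9]`

As drawn, from left to right, either reaction is a [1,5]-sigmatropic hydrogen shift.

One thing differs between the two drawings: the substituents on the aromatic ring. In the pentafluorophenyl member, a fluorine stands on every ring carbon except the point of attachment. In the 4-(trifluoromethyl)phenyl member, the ring has four ring hydrogens and a trifluoromethyl group para to the point of attachment.

Each reactant is an open-chain conjugated triene. Reading along the chain: a terminal methylene, the unlabelled alkene carbon that carries the ring, then C5, C3, C6, C4 and C9, a methyl carbon at the chain end. C5 and C3 share a double bond, and so do C6 and C4.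

Both reactions make the same bond changes. H9-C5 forms and H9-C9 breaks, which takes H9 from the methyl carbon to the other end of the labelled chain. C3-C5 drops to a single bond. C4-C6 drops to a single bond. C6-C3 rises to a double bond. C9-C4 rises to a double bond.

The changed ring is bonded to none of the named atoms. It sits on the unlabelled alkene carbon attached to C5, so one carbon stands between the ring and C5, the atom that takes up H9.

In each product, C5 is a methylene carbon linking the ring-bearing alkene carbon to C3. The chain from C3 to C9 is a diene ending in a terminal methylene at C9.

One set of geometries, from B3LYP-D3(BJ)/def2-SVP, serves both kinds of energy, and the harmonic frequencies come from there too; the zero of both barriers is the reactant at its lowest located minimum; the barriers are given at B3LYP-D3(BJ)/def2-SVP, in the gas phase, all of them; no lower barrier is named where the two lie within 1.0 kcal/mol; a free energy here means 298.15 K and an ideal gas at 1 atm for every molecule.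

The barriers in electronic energy are 38.9 kcal/mol for the pentafluorophenyl member and 37.9 kcal/mol for the 4-(trifluoromethyl)phenyl member: the two lie 1.0 kcal/mol apart, too close to call.

In free energy, the pentafluorophenyl member has a barrier of 37.3 kcal/mol and the 4-(trifluoromethyl)phenyl member one of 36.2 kcal/mol: the two lie 1.1 kcal/mol apart, and the 4-(trifluoromethyl)phenyl member has the lower barrier.

The barriers move by -1.6 kcal/mol for the pentafluorophenyl member and by -1.7 kcal/mol for the 4-(trifluoromethyl)phenyl member between electronic energy and free energy; the gap, the 4-(trifluoromethyl)phenyl member's barrier less the pentafluorophenyl member's, goes from -1.0 kcal/mol to -1.1 kcal/mol: a move of 0.1 kcal/mol.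

With 243 pairs of 139 reactions of this class counted, a barrier's move has a median size of 1.7 kcal/mol, a gap's move one of 0.3 kcal/mol, and eight of ten gaps move by no more than 0.7 kcal/mol; taken over the 113 pairs whose gap is called in electronic energy: the same order in free energy in 102, the other order in none, too close to call in 11; this pair is among those counted.

As for a further pair of this class, the gap in free energy is usually found within 0.7 kcal/mol of the gap in electronic energy; against a gap's 0.3 kcal/mol, a barrier's own median move is 1.7 kcal/mol: twice as much or more; none of these numbers says how accurate the harmonic treatment is.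

This pair's gap moves by 0.1 kcal/mol, within the allowance of 0.7 kcal/mol; and an order that cannot be called in electronic energy is called in free energy: the lower barrier is the 4-(trifluoromethyl)phenyl member's.

How often such an estimate holds was counted on some computed cases of the class; for further cases it may hold less often.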